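Start with the groups around the reacting atoms in this reaction: `C[S@:8](=[O:4])[C:3](C)(C)[CH2:7]CCC#N>>C[S:8][OH:4].C[C:3](C)=[CH:7]CCC#N`. As drawn, from left to right, this step is a sulfoxide syn elimination. What does the reactant carry at its sulfur? S8 bears a methyl group and O4, joined to it by a drawn double bond, and the drawing marks S8 as a stereocentre. Its third partner is C3, which carries two methyl groups. And next door? C7 stands beside C3 as a methylene carbon, with H7 as one of its two hydrogens and a chain of two methylene units ending in the cyano group. Which bonds change? C3-S8 breaks, H7-C7 breaks, and H7-O4 forms, as H7 passes from C7 to O4. C7-C3 rises to a double bond, and S8-O4 drops to a single bond. What do you get? One molecule becomes two. In `C[S:8][OH:4]`, a sulfenic acid, S8 carries the methyl group and O4, and O4 carries the former H7. In the alkene `C[C:3](C)=[CH:7]CCC#N`, C3 holds two methyl groups at one end of the double bond, and C7 holds one hydrogen and the chain at the other.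

Barriers are heights above the reactant at its lowest located minimum; barriers are told in electronic energy, at B3LYP-D3(BJ)/def2-SVP; every structure stays as optimised in the gas phase; a solvent model changes the energy alone. The barrier of this step is 24.1 kcal/mol in a conductor-like polarizable continuum model of acetonitrile, 23.4 kcal/mol in the SMD (solvation model based on density) continuum model of acetonitrile: a change of -0.7 kcal/mol. Across the 117 steps counted in this class, the median shift of the barrier is -0.7 kcal/mol; eight of ten lie between -1.0 kcal/mol and -0.4 kcal/mol; this step, itself counted, lies within that span. Turning to a further step of this class, to get the barrier in the SMD model of acetonitrile, take 0.7 kcal/mol off the one in the conductor-like model of acetonitrile, the margin being 0.3 kcal/mol (so far does the span reach from its median); what the margin covers is the shift's spread among the counted steps, not a model's error. For the step at hand, 24.1 kcal/mol less 0.7 kcal/mol gives 23.4 kcal/mol, the very value computed in the SMD model of acetonitrile, to the tenth; had nothing been taken off, 0.7 kcal/mol would lie between the two. On the same geometries the more reliable ωB97M-V/def2-TZVP puts this step's gas-phase barrier 12.2 kcal/mol higher than B3LYP-D3(BJ)/def2-SVP does.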